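At the reactant end of the path nothing has happened yet, and there are just two molecules to look at. One is `[CH:5]#[N+:4][CH2-:3]`, a three-atom chain in which the nitrogen N4 carries a formal positive charge and sits between the carbon C5, drawn with a triple bond to it, and the methylene carbon C3, drawn with a formal negative charge. The other is `C/[CH:9]=[CH:6]/[N+](=O)[O-]`, an alkene with a methyl group on C9 and a nitro group on C6. The product is `C[C@H:9]1[CH:5]=[N:4][CH2:3][C@@H:6]1[N+](=O)[O-]`, a ring of five atoms.

Reading the product against the starting materials tells which bonds are at stake. C5-C9 forms and C3-C6 forms, and these two new bonds close the ring. C9-C6 drops to a single bond. In the ring C5 and N4 are drawn with a double bond between them, the methyl group still sits on C9 and the nitro group still sits on C6.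

That leaves the things a drawing does not tell. Do the two new bonds appear together or one after the other? Where on the way does the top of the hill lie? How high is that hill?

Two conventions are needed for what comes next. In everything below, by bond order is meant the Wiberg bond order in the IAO basis, by charge the IAO charge. For the energies, the level is B3LYP-D3(BJ)/def2-SVP in the gas phase and the energies are given in electronic energy, unless something else is named; a barrier is counted from the complex of the two partners.

The place to begin is the start of the stretch, with an eye on the two gaps between the carbon atoms that are to be joined. In the calculation, at 1% of the stretch of the path in which the bonds change the electronic energy at B3LYP-D3(BJ)/def2-SVP in the gas phase is 2.0 kcal/mol above the complex of the two partners, with C5-C9 at 2.66 Å (bond order 0.09), C3-C6 at 2.97 Å (0.04).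

The next thing to ask is where the energy peaks. According to the computed path, the transition state lies at 28% of the stretch of the path in which the bonds change. The geometry there is worth a look, again through the same two gaps: at 28% of the stretch of the path in which the bonds change the electronic energy at B3LYP-D3(BJ)/def2-SVP in the gas phase is 4.7 kcal/mol above the complex of the two partners, with C5-C9 at 2.25 Å (bond order 0.30), C3-C6 at 2.75 Å (0.14).

The height of the hill is the number a synthetic chemist asks for. The path's own top corresponds to a barrier in electronic energy above the complex of the two partners at B3LYP-D3(BJ)/def2-SVP in the gas phase that comes to 4.7 kcal/mol. A second treatment of the same geometries returns a barrier in electronic energy above the complex of the two partners at ωB97M-V/def2-TZVP//B3LYP-D3(BJ)/def2-SVP in the gas phase that comes to 6.4 kcal/mol.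

Beyond the top, the thing to watch is the state of each of the two ring-closing contacts, taken one by one. A point on the product side of the stretch lets both be read side by side: at 76% of the stretch of the path in which the bonds change the electronic energy at B3LYP-D3(BJ)/def2-SVP in the gas phase is 27.9 kcal/mol below the complex of the two partners, with C5-C9 at 1.57 Å (bond order 0.94), C3-C6 at 2.20 Å (0.64).

There remains the question of timing for the two new bonds, and whether the journey has any stop on it. On the second matter, the path runs in one stage. On the timing, along the path C5-C9 changes before C3-C6.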